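`c1coc(-c2cc[n:3][c:8]([N:7]=[N+:2]=[N-:4])c2)c1`

The pyridine ring of this substrate carries two groups. The azide group stands on C8, the carbon next to the ring nitrogen N3, and a furan ring, bound through a carbon next to its oxygen, stands para to N3. The azide chain runs from N7 on C8 to N2 and on to the terminal N4. The reaction as drawn is `c1coc(-c2cc[n:3][c:8]([N:7]=[N+:2]=[N-:4])c2)c1>>c1coc(-c2cc[n:3]3[n:4][n:2][n:7][c:8]3c2)c1`. The step drawn here, read from left to right, is an azide-tetrazole ring closure.

The drawing says which atoms are involved. The new bond N3-N4 forms, and it closes a five-membered ring of N3, N4, N2, N7 and C8, fused to the six-membered pyridine ring. The three nitrogens of the chain stay linked to one another on both sides, and the furan ring stands outside the reacting atoms.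

The saddle point and the minima on both sides were optimised at B3LYP-D3(BJ)/def2-SVP in the gas phase; every other level here is a single point on those structures. How high is the barrier at the level of the geometry, what do the two further levels give for the same structures, and how far do the numbers differ from level to level?

Barriers are counted from the reactant at its lowest located minimum; unless something else is named they are given in electronic energy, in the gas phase, at B3LYP-D3(BJ)/def2-SVP. The geometry's own level yields a barrier of 20.5 kcal/mol in electronic energy above the reactant at its lowest located minimum at B3LYP-D3(BJ)/def2-SVP in the gas phase. A single point on the saddle point and the minima returns a barrier of 22.6 kcal/mol in electronic energy above the reactant at its lowest located minimum at M06-2X/6-311+G(d,p)//B3LYP-D3(BJ)/def2-SVP in the gas phase. The second set of single points brings a barrier of 23.6 kcal/mol in electronic energy above the reactant at its lowest located minimum at M06-2X/def2-TZVP//B3LYP-D3(BJ)/def2-SVP in the gas phase.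

Now the two ends of the step, the fused ring product set against the azide. For this pair the geometry's own level has a reaction energy of 1.1 kcal/mol in electronic energy between the separate, relaxed molecules of the two sides at B3LYP-D3(BJ)/def2-SVP in the gas phase. The first set of single points has a reaction energy of -2.5 kcal/mol in electronic energy between the separate, relaxed molecules of the two sides at M06-2X/6-311+G(d,p)//B3LYP-D3(BJ)/def2-SVP in the gas phase. The second set has a reaction energy of -2.2 kcal/mol in electronic energy between the separate, relaxed molecules of the two sides at M06-2X/def2-TZVP//B3LYP-D3(BJ)/def2-SVP in the gas phase.

These calculations cover this one saddle point, and they assign no cause to a difference between levels. What can be stated is the size and direction of each difference in the barrier. Taking the levels in the same order, set against B3LYP-D3(BJ)/def2-SVP, M06-2X/6-311+G(d,p)//B3LYP-D3(BJ)/def2-SVP raises the barrier, counted from the reactant at its lowest located minimum, by 2.1 kcal/mol, both in electronic energy in the gas phase. For the remaining level, set against B3LYP-D3(BJ)/def2-SVP, M06-2X/def2-TZVP//B3LYP-D3(BJ)/def2-SVP raises the barrier, counted from the reactant at its lowest located minimum, by 3.1 kcal/mol, both in electronic energy in the gas phase.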